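`C=C/[CH:8]=[N+:6](\C)[CH2-:1].N#CC[CH:4]=[CH2:7]>>C=C[C@@H:8]1[N:6](C)[CH2:1][C@H:4](CC#N)[CH2:7]1`

`C=C/[CH:8]=[N+:6](\C)[CH2-:1].CO[CH:4]=[CH2:7]>>C=C[C@@H:8]1[N:6](C)[CH2:1][C@H:4](OC)[CH2:7]1`

The pair shown is made of two reactions of a single class: from left to right as drawn, a 1,3-dipolar cycloaddition of an azomethine ylide to an alkene each time.

The cyanomethyl member and the methoxy member share one molecule on the left-hand side: an open chain in which N6 bears a methyl group and a formal positive charge, C8 is doubly bonded to N6 and carries a vinyl group, and C1 is a methylene carbon with a formal negative charge, singly bonded to N6. The other molecule on the left-hand side is in each case a terminal alkene, with C7 as its methylene end and C4 as its substituted carbon. The right-hand side of each reaction is one neutral molecule containing a five-membered ring of C8, N6, C1, C4 and C7. That ring holds two bonds absent from the left-hand side: C8-C7 and C1-C4. The double bonds C8-N6 and C7-C4 are gone; these atom pairs are joined by single bonds on the right-hand side. The one group that is changed stands on C4, an atom whose bonds change, on each side of the reaction. In the cyanomethyl member it is attached through its methylene carbon; in the methoxy member it is attached through its oxygen.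

A reaction energy is, for both members, the difference between the separate, relaxed molecules of the two sides, left-hand side subtracted from right-hand side; in the solvent model no structure is relaxed again: reactants and products stand as optimised in the gas phase; only the medium changes; the reaction energies stay electronic and at B3LYP-D3(BJ)/def2-SVP; lower means more negative or less positive, and a lower member is named only where the two differ by more than 1.0 kcal/mol. In the gas phase, -63.1 kcal/mol is computed as the reaction energy of the cyanomethyl member, -56.1 kcal/mol as that of the methoxy member; the difference comes to 7.0 kcal/mol, and the lower value belongs to the cyanomethyl member. In a conductor-like polarizable continuum model of toluene the cyanomethyl member shows a reaction energy of -61.1 kcal/mol, the methoxy member one of -54.3 kcal/mol; the two differ by 6.8 kcal/mol, with the cyanomethyl member the lower. The difference, the methoxy member's reaction energy less the cyanomethyl member's, is itself a reaction energy: that of a formal exchange, the methoxy member's reaction run forwards and the cyanomethyl member's run backwards. As the medium changes, the cyanomethyl member's reaction energy shifts by +2.0 kcal/mol, the methoxy member's by +1.8 kcal/mol: the difference goes from +7.0 kcal/mol to +6.8 kcal/mol, a change of 0.2 kcal/mol. For this class the count runs over 381 pairs, which draw on 354 reactions: this change of medium shifts a reaction energy by 2.3 kcal/mol and the difference within a pair by 0.3 kcal/mol, median sizes; in eight pairs out of ten the difference changes by at most 0.5 kcal/mol; of 298 pairs with a lower member in the gas phase, that member is still the lower in the conductor-like model of toluene in 288, the other one in none, and the call is too close in 10; this pair was itself counted. If a further pair from the class is to be judged, the difference in the conductor-like model of toluene can be put equal to the one in the gas phase, a rule that is off by 0.5 kcal/mol or less eight times out of ten; of the 298 ranked pairs the ranking survives in 288; single reaction energies are shifted at least twice as much, 2.3 kcal/mol against 0.3 kcal/mol in the median; what is measured is the change of medium, not the error of the continuum model. This pair's own difference changes by 0.2 kcal/mol between the two settings, within the rule's 0.5 kcal/mol; the ranking is the same both times: the cyanomethyl member lies lower in the gas phase and in the conductor-like model of toluene.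

How often such an estimate holds was counted on some computed cases of the class; for further cases it may hold less often.

The gas-phase reaction energies are better taken from ωB97M-V/def2-TZVP, which on the same geometries gives -71.9 kcal/mol for the cyanomethyl member and -65.8 kcal/mol for the methoxy member.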